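`COC(OC)[N+:4](=[CH2:3])[B-:7](F)(F)[CH2:8]/[CH:5]=[CH:2]/C`

Take the bonds to be made and broken, C2-C3 and C8-B7, in this reaction: `COC(OC)[N+:4](=[CH2:3])[B-:7](F)(F)[CH2:8]/[CH:5]=[CH:2]/C>>COC(OC)[N:4]([CH2:3][C@H:2](C)[CH:5]=[CH2:8])[B:7](F)F`. The step drawn here, read from left to right, is a transfer of the allyl group from boron to the imine carbon within the adduct of an allylborane with an imine, over a ring of six, giving an aminoborane. What do you find in the reactant? N4 bears the formal positive charge. It is joined by a double bond to the methylene carbon C3, by a single bond to B7, and to a carbon that carries two methoxy groups and a hydrogen. B7 bears the formal negative charge and holds two fluorines besides N4 and C8. From the methylene carbon C8 your chain runs on to C5, and C5 is joined to C2 by a trans double bond; C2 carries a methyl group. Which bond goes, and which arrives? C8-B7 breaks and C2-C3 forms. What is new in the product? C5-C8 rises to a double bond, while C2-C5 and N4-C3 each drop to a single bond. C2 is now a stereocentre, bearing C3, C5, the methyl group and a hydrogen. B7 holds three bonds, to N4 and two fluorines, and N4 and B7 are both formally neutral. The geometries come from B3LYP-D3(BJ)/def2-SVP; the barriers, electronic energies in the gas phase, count from the reactant at its lowest located minimum. The path computed for this step runs through the boat saddle point. The barrier of this step: 8.7 kcal/mol at B3LYP-D3(BJ)/def2-SVP; 10.6 kcal/mol at B3LYP-D3(BJ)/def2-TZVP; the move, +1.9 kcal/mol. Computed alike, 192 steps of its class show a median move of +1.4 kcal/mol; the middle eight tenths reach from +1.0 kcal/mol to +1.9 kcal/mol: this step lies at the upper edge of that span. Take what B3LYP-D3(BJ)/def2-SVP gives for the barrier of a next step computed alike, add the class's median, and the result estimates the B3LYP-D3(BJ)/def2-TZVP barrier within an allowance of 0.5 kcal/mol: no fewer than eight of ten counted steps lay within the allowance. Left as it stands, this step's 8.7 kcal/mol at B3LYP-D3(BJ)/def2-SVP lies 1.9 kcal/mol from its barrier at B3LYP-D3(BJ)/def2-TZVP; adding the median gives 10.1 kcal/mol and leaves 0.5 kcal/mol: within the allowance. This step is itself among the 192 steps counted.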